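Bonds to make and break in `CC(=O)/[CH:3]=[CH:9]/[CH2:7][O:2][C:1](C)=[CH2:4]>>CC(=O)[C@@H:3]([CH2:4][C:1](C)=[O:2])[CH:9]=[CH2:7]`: C4-C3 is the new one, O2-C7 is the one that is lost. As drawn, from left to right, this step is a Claisen-type [3,3]-sigmatropic rearrangement of an allyl vinyl or allyl aryl ether, sulfide or amine.

Left side: one open-chain molecule, an ether. O2 links two carbons. One is C7, a methylene carbon attached to C9; C9 is double-bonded to C3, and this alkene is drawn trans. The other is C1, which carries a methyl group and is double-bonded to C4, a methylene end. C3 carries an acetyl group and one hydrogen. Reading along the chain gives six atoms: C4, C1, O2, C7, C9, C3. The two ends of that chain are the atoms that get joined.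

Right side: again an open chain, now a diketone with a vinyl branch. C1-O2 rises to a double bond, and O2 is a carbonyl oxygen on C1. C4-C1 drops to a single bond, leaving C4 as a methylene link between C1 and C3. C9-C3 drops to a single bond and C7-C9 rises to a double bond, with C7 as the methylene end of the vinyl group on C3. C3 now holds four different partners: hydrogen, the acetyl group, C4 and C9. It is a stereocentre, drawn as one configuration.

The comparison is of electronic energies in the gas phase; each reaction energy is taken between the reactant and the product, each at its lowest located minimum; the two levels differ in how the energy is computed, not in the structures: the geometries are those of B3LYP-D3(BJ)/def2-SVP. For this step the calculation gives a reaction energy of -17.3 kcal/mol at M06-2X/def2-TZVP and of -20.2 kcal/mol at ωB97M-V/def2-TZVP, a shift of -2.9 kcal/mol. Within the class, over 2,197 counted steps, the median shift is -2.6 kcal/mol and eight of ten fall between -3.4 kcal/mol and -1.4 kcal/mol; among those counted, this step lies inside that span. For a further step of this class, its reaction energy at M06-2X/def2-TZVP less 2.6 kcal/mol stands for the one at ωB97M-V/def2-TZVP; 1.2 kcal/mol is the margin, that span's farthest reach from its median; it is the shift's spread that the margin measures: how near either level comes to the true value is another matter. This step by the rule: -17.3 kcal/mol less 2.6 kcal/mol comes to -19.9 kcal/mol; at ωB97M-V/def2-TZVP the calculation gives -20.2 kcal/mol, 0.3 kcal/mol away, inside the margin.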